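`F[C:5]([CH:9]=[CH2:4])=[CH2:3].CNC(=O)[CH:6]=[CH2:8]`

Fluorine sits on C5 of the diene `F[C:5]([CH:9]=[CH2:4])=[CH2:3]`, an inner carbon bonded to the methylene end C3 and to the second inner carbon C9, which in turn carries the methylene end C4. In the dienophile `CNC(=O)[CH:6]=[CH2:8]` the methylcarbamoyl group sits on C6, and the double-bond partner of C6 is the methylene end C8. The whole step is drawn as `F[C:5]([CH:9]=[CH2:4])=[CH2:3].CNC(=O)[CH:6]=[CH2:8]>>CNC(=O)[C@H:6]1[CH2:4][CH:9]=[C:5](F)[CH2:3][CH2:8]1`. Two bonds form, C4-C6 and C3-C8, and a ring of six atoms closes. C9-C5 rises to a double bond, while C4-C9, C5-C3 and C6-C8 each drop to a single bond. As drawn, from left to right, this step is a Diels-Alder reaction. The transition state in question is exo, with the amide carbonyl group s-cis to the reacting C6-C8 double bond. How high is its barrier, and what does that number become when the kind of energy or the level of theory changes?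

The level is ωB97M-V/def2-TZVP//B3LYP-D3(BJ)/def2-SVP in the gas phase and the energies are given in electronic energy, unless something else is named; a barrier is counted from the separated molecules. For this saddle point the calculation gives a barrier in electronic energy above the separated molecules at ωB97M-V/def2-TZVP//B3LYP-D3(BJ)/def2-SVP in the gas phase that comes to 17.9 kcal/mol. Zero-point energy comes in next, with a barrier in electronic energy with zero-point energy above the separated molecules at ωB97M-V/def2-TZVP//B3LYP-D3(BJ)/def2-SVP in the gas phase that comes to 19.7 kcal/mol. For enthalpy the calculation has a barrier in enthalpy above the separated molecules at ωB97M-V/def2-TZVP//B3LYP-D3(BJ)/def2-SVP in the gas phase that comes to 18.9 kcal/mol. Going from electronic energy to enthalpy at B3LYP-D3(BJ)/def2-SVP in the gas phase moves the barrier, counted from the separated molecules, by 1.0 kcal/mol, which counts as about the same.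

The free energy of activation is the difference in Gibbs free energy between the transition state and the separated reactants at a given temperature and standard state. The harmonic treatment yields a barrier in free energy (harmonic, 1 atm) above the separated molecules at ωB97M-V/def2-TZVP//B3LYP-D3(BJ)/def2-SVP in the gas phase that comes to 32.8 kcal/mol. Going from electronic energy to free energy (harmonic, 1 atm) at B3LYP-D3(BJ)/def2-SVP in the gas phase raises the barrier, counted from the separated molecules, by 14.9 kcal/mol. Treating the low modes after Grimme gives a barrier in free energy (low modes after Grimme, 1 atm) above the separated molecules at ωB97M-V/def2-TZVP//B3LYP-D3(BJ)/def2-SVP in the gas phase that comes to 33.3 kcal/mol. The standard state is the remaining choice, and it appears in two further values, a barrier in free energy (harmonic, 1 M) above the separated molecules at ωB97M-V/def2-TZVP//B3LYP-D3(BJ)/def2-SVP in the gas phase that comes to 30.9 kcal/mol and a barrier in free energy (low modes after Grimme, 1 M) above the separated molecules at ωB97M-V/def2-TZVP//B3LYP-D3(BJ)/def2-SVP in the gas phase that comes to 31.4 kcal/mol. Going from electronic energy to free energy (low modes after Grimme, 1 M) at B3LYP-D3(BJ)/def2-SVP in the gas phase raises the barrier, counted from the separated molecules, by 13.5 kcal/mol.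

What do other levels of theory give for the same structures? With the saddle point and the minima on both sides kept as optimised at B3LYP-D3(BJ)/def2-SVP, the barrier in electronic energy above the separated molecules in the gas phase comes to 11.4 kcal/mol at B3LYP-D3(BJ)/def2-SVP, 19.6 kcal/mol at B3LYP/6-31G(d), 14.9 kcal/mol at B3LYP-D3(BJ)/def2-TZVP, 18.2 kcal/mol at ωB97X-D/def2-TZVP and 17.9 kcal/mol at ωB97M-V/def2-TZVP. Three shifts set these values against the level at which the geometries were optimised. Going from B3LYP-D3(BJ)/def2-SVP to B3LYP/6-31G(d)//B3LYP-D3(BJ)/def2-SVP, in electronic energy in the gas phase, raises the barrier, counted from the separated molecules, by 8.2 kcal/mol, and going from B3LYP-D3(BJ)/def2-SVP to B3LYP-D3(BJ)/def2-TZVP//B3LYP-D3(BJ)/def2-SVP, in electronic energy in the gas phase, raises the barrier, counted from the separated molecules, by 3.5 kcal/mol. Going from B3LYP-D3(BJ)/def2-SVP to ωB97X-D/def2-TZVP//B3LYP-D3(BJ)/def2-SVP, in electronic energy in the gas phase, raises the barrier, counted from the separated molecules, by 6.8 kcal/mol.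

Where does the step lead? The path ends with a reaction energy of -44.9 kcal/mol in electronic energy between the minima at the two ends of the path at ωB97M-V/def2-TZVP//B3LYP-D3(BJ)/def2-SVP in the gas phase. The calculation also gives a reaction energy of -42.8 kcal/mol in electronic energy between the minima at the two ends of the path at B3LYP-D3(BJ)/def2-SVP in the gas phase.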